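Which bonds have to be made and broken, and between which named atoms, can be read from the reaction as drawn: `COC[C@@:2]1([Se@@:8](C)=[O:3])CCCC[CH2:7]1>>COC[C:2]1=[CH:7]CCCC1.C[Se:8][OH:3]`. The step drawn here, read from left to right, is a selenoxide syn elimination.

H7-O3 forms, H7-C7 breaks and C2-Se8 breaks. C7-C2 rises to a double bond. H7 is bound to C7 on the left of the arrow and to O3 on the right.

The left side is a single molecule built on a six-membered carbon ring. Besides Se8, the ring carbon C2 carries a methoxymethyl group and no hydrogen. Its ring neighbour C7 is a methylene carbon, and H7 is one of the two hydrogens there. Se8 bears a methyl group and O3, and the selenium-oxygen bond is drawn double, with no formal charge on either atom. Se8 is drawn with a defined configuration; C2 carries a stereo mark but is not a stereocentre, as its ring arms differ only in their labelling.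

The right side holds two molecules. One is a cyclohexene whose alkene carbons are C2 and C7: C2 bears the methoxymethyl group, and C7 has one hydrogen. The other is a small selenium compound in which Se8 bears the methyl group and a hydroxyl group made up of O3 and the former H7, and its selenium-oxygen bond is drawn single. Neither product has a stereocentre as drawn.

The class is one in which one molecule becomes two; geometries, harmonic frequencies and energies are all computed at B3LYP-D3(BJ)/def2-SVP in the gas phase; for both reaction energies the reactant side's energy is taken off the product side's: a difference between the separate, relaxed molecules of the two sides. This step's reaction energy is 2.7 kcal/mol in electronic energy and 0.3 kcal/mol with zero-point energy: a correction of -2.4 kcal/mol. Splitting one molecule into two turns some vibrations into free motion; each vibration holds zero-point energy even at absolute zero, and the product side carries less of that energy. Over all 8,144 computed steps in which one molecule becomes two, whatever their class, none larger than 24 non-hydrogen atoms, around a median of -3.8 kcal/mol, four in five of the corrections lie from -5.0 kcal/mol to -2.4 kcal/mol; for any such step of a class not counted here: take 3.8 kcal/mol off its electronic reaction energy; margin 1.4 kcal/mol. For the 106 steps counted in this class alone the correction has a median of -2.3 kcal/mol and spans -2.7 kcal/mol to -1.9 kcal/mol in four cases of five; this step lies inside that range. Knowing the class sharpens the estimate: take 2.3 kcal/mol off the electronic reaction energy of a further step to reach the one with zero-point energy, margin 0.4 kcal/mol (how far that range reaches from its median); what the margin covers is the correction's spread, not the error of a reaction energy. For this step the coarser estimate is -1.1 kcal/mol, the computed value 0.3 kcal/mol: 1.4 kcal/mol away, inside the coarser rule's margin of 1.4 kcal/mol. With the class known, 2.7 kcal/mol less 2.3 kcal/mol comes to 0.4 kcal/mol, which leaves 0.1 kcal/mol to the computed 0.3 kcal/mol, inside the class's margin of 0.4 kcal/mol; the nearer estimate is the class's.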